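The reacting atoms and their neighbours are all on show in the drawing: `[BH3-:5][NH3+:8].COC(=O)C[N:7]=[C:6](C)C>>[BH2:5][NH2:8].COC(=O)C[NH:7][CH:6](C)C`. On the left, B5 carries three hydrogens, H5 among them, and is joined to N8, which carries three hydrogens of its own, H8 among them. In the other molecule C6 bears two methyl groups and is double-bonded to N7, and N7 bears a methylene carbon that leads to the ester group. Reading across, H8-N7 and H5-C6 form, while H8-N8 and B5-H5 break. C6-N7 drops to a single bond. As drawn, from left to right, this step is a transfer of two hydrogens from an amine borane to an imine.

The forecaster pictured the hydrogen on boron as hydridic and the one on N8 as protic, and it reasoned that this polarity would match an electrophilic C6 and a basic N7. The forecaster expected hydride donation to be the harder part, with the proton transfer assisting it. The two methyl groups on C6 should push the barrier up a little, and the ester group should roughly compensate. The forecaster reasoned that taking the two hydrogens off the amine borane would be close to thermoneutral. Saturating C6-N7 should be clearly downhill, and the methyl groups on C6 should trim that gain. The step should therefore be exothermic overall.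

Now to the climb itself. From here on, barriers are counted from the separated molecules; unless something else is named they are given in electronic energy, in the gas phase, at ωB97M-V/def2-TZVP//B3LYP-D3(BJ)/def2-SVP. The calculation finds a 10.8 kcal/mol barrier in electronic energy above the separated molecules at ωB97M-V/def2-TZVP//B3LYP-D3(BJ)/def2-SVP in the gas phase. The blind forecast of 27.0 kcal/mol for the barrier in electronic energy above the separated molecules at ωB97M-V/def2-TZVP//B3LYP-D3(BJ)/def2-SVP in the gas phase lies 16.2 kcal/mol over the calculated value.

That is one saddle point, and it can be quoted in several kinds of energy. Next comes a 10.2 kcal/mol barrier in electronic energy with zero-point energy above the separated molecules at ωB97M-V/def2-TZVP//B3LYP-D3(BJ)/def2-SVP in the gas phase. The enthalpy of activation is the difference in heat content between the saddle point and the starting point: the electronic energy plus zero-point and thermal energy, before any entropy term comes in. For this step the calculation has an 8.8 kcal/mol barrier in enthalpy above the separated molecules at ωB97M-V/def2-TZVP//B3LYP-D3(BJ)/def2-SVP in the gas phase. Free energy is the next kind, and there the count stands at a 23.2 kcal/mol barrier in free energy (harmonic, 1 atm) above the separated molecules at ωB97M-V/def2-TZVP//B3LYP-D3(BJ)/def2-SVP in the gas phase. The treatment of the low modes brings the next figure, a 22.9 kcal/mol barrier in free energy (low modes after Grimme, 1 atm) above the separated molecules at ωB97M-V/def2-TZVP//B3LYP-D3(BJ)/def2-SVP in the gas phase. The standard state comes last, with a 21.3 kcal/mol barrier in free energy (harmonic, 1 M) above the separated molecules at ωB97M-V/def2-TZVP//B3LYP-D3(BJ)/def2-SVP in the gas phase and a 21.0 kcal/mol barrier in free energy (low modes after Grimme, 1 M) above the separated molecules at ωB97M-V/def2-TZVP//B3LYP-D3(BJ)/def2-SVP in the gas phase.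

All of these count from the separated molecules. The two partners also form a complex, the minimum at the reactant end of the path, and from there the calculation reports a 24.3 kcal/mol barrier in electronic energy above the complex of the two partners at ωB97M-V/def2-TZVP//B3LYP-D3(BJ)/def2-SVP in the gas phase. The complex also serves as the zero for a 23.6 kcal/mol barrier in free energy (harmonic, 1 M) above the complex of the two partners at ωB97M-V/def2-TZVP//B3LYP-D3(BJ)/def2-SVP in the gas phase. Counted from the complex of the two partners the barrier in electronic energy at B3LYP-D3(BJ)/def2-SVP in the gas phase is 17.8 kcal/mol higher than counted from the separated molecules. Keep basis-set superposition in mind: with a double-zeta basis, partners that sit close use each other's basis functions, so the complex and the saddle point both come out a few kcal/mol too low relative to the separated molecules.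

Where does the step lead? The path ends with a -20.4 kcal/mol reaction energy in electronic energy between the minima at the two ends of the path at ωB97M-V/def2-TZVP//B3LYP-D3(BJ)/def2-SVP in the gas phase. The path also has a -18.5 kcal/mol reaction energy in electronic energy between the minima at the two ends of the path at B3LYP-D3(BJ)/def2-SVP in the gas phase. The molecules show a -28.7 kcal/mol reaction energy in electronic energy between the separate, relaxed molecules of the two sides at ωB97M-V/def2-TZVP//B3LYP-D3(BJ)/def2-SVP in the gas phase. The blind forecast of -13.0 kcal/mol for the reaction energy in electronic energy between the separate, relaxed molecules of the two sides at ωB97M-V/def2-TZVP//B3LYP-D3(BJ)/def2-SVP in the gas phase lies 15.7 kcal/mol over the calculated value.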